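The bonds to make and break stand in `C[SiH:9](C)[C:7](c1cc(F)cc(F)c1)=[O:1]>>C[SiH:9](C)[O:1][C:7]c1cc(F)cc(F)c1`: Si9-O1 has to be made, and Si9-C7 has to be broken. As drawn, from left to right, this step is a 1,2-shift of silicon from carbon to oxygen in an acylsilane. In the starting molecule C7 is a carbonyl carbon with three neighbours: O1 through a double bond, Si9 through a single bond, and a carbon of a six-membered benzene ring. Si9 carries four groups as drawn: C7, two methyl groups and one hydrogen atom. The ring bears two fluorine atoms, each meta to the ring carbon that is attached to C7, with one ring carbon bearing hydrogen between them. O1 is a terminal atom in the starting molecule and has one neighbour, C7. In the product O1 stands between Si9 and C7, as a bridging oxygen, and C7-O1 drops to a single bond. C7 ends up with two bonds, one to O1 and one to the ring, and it bears no hydrogen atom and no charge: as drawn, the product is a carbene with a silyloxy group and an aryl group on the same carbon. Every barrier is taken from the reactant at its lowest located minimum; the barriers told here are electronic energies, all at B3LYP-D3(BJ)/def2-SVP; a solvent model enters by single points alone, on the geometries optimised in the gas phase. For this step a barrier of 36.8 kcal/mol in the gas phase stands beside one of 38.0 kcal/mol in a conductor-like polarizable continuum model of acetonitrile; that makes a shift of +1.2 kcal/mol. Across the 105 steps counted in this class, the barrier shifts by a median of +1.0 kcal/mol, in eight of ten steps by +0.2 kcal/mol to +1.7 kcal/mol; this step, itself counted, lies within that span. As for a further step of this class, the estimate of the barrier in the conductor-like model of acetonitrile is the value in the gas phase plus 1.0 kcal/mol; that estimate has a margin of 0.8 kcal/mol, the span's greatest distance from the median; the margin is on the shift alone, not on how true the continuum model is; the margin of this class is larger than half of its median shift (0.8 kcal/mol against 1.0 kcal/mol): in eight of ten counted steps the barrier shifts the same way, by +0.2 kcal/mol at one end and +1.7 kcal/mol at the other. On the present step 36.8 kcal/mol plus 1.0 kcal/mol comes out at 37.8 kcal/mol; the calculation in the conductor-like model of acetonitrile gives 38.0 kcal/mol, so that 0.2 kcal/mol lies between the two, inside the margin; without the 1.0 kcal/mol of the rule the gap is 1.2 kcal/mol.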